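You asked: how high is the barrier of this step, when one saddle point can be quoted as several different numbers?

Let's start with the drawing, `COC(=O)C[N+:6](=[CH2:9])[O-:5].C[C:2](C)=[CH2:4]>>COC(=O)C[N:6]1[CH2:9][C:2](C)(C)[CH2:4][O:5]1`. N6 carries a positive formal charge and is bonded to O5, which has a negative formal charge, and to the methylene end C9. Its third neighbour is a methylene group that leads on to the ester group. In the alkene, C2 bears two methyl groups and C4 bears only hydrogens. C9-C2 and O5-C4 form, and a five-membered ring closes through N6. C9-N6 and C2-C4 each drop to a single bond.

As drawn, from left to right, this step is a 1,3-dipolar cycloaddition of a nitrone to an alkene.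

The forecaster reasoned that the two methyl groups would make the alkene donate into the nitrone. It judged that the ester group would act only mildly, through induction. The forecaster expected that interaction to prefer joining C9 to C4 and O5 to C2. It reasoned that the pairing drawn would be the electronically poorer one, and it expected a barrier somewhat above that of a typical nitrone and simple alkene. The forecaster also reasoned that trading two pi bonds for two sigma bonds should carry the step downhill in electronic energy.

From here on, what follows is electronic energy at ωB97M-V/def2-TZVP on geometries from B3LYP-D3(BJ)/def2-SVP in the gas phase, with each barrier counted from the separated molecules, wherever nothing else is named. The calculation gives the step a barrier of 16.4 kcal/mol at ωB97M-V/def2-TZVP//B3LYP-D3(BJ)/def2-SVP in the gas phase, in electronic energy, above the separated molecules. On the height of this saddle point, the blind forecast of 16.0 kcal/mol for the barrier in electronic energy above the separated molecules at ωB97M-V/def2-TZVP//B3LYP-D3(BJ)/def2-SVP in the gas phase turned out 0.4 kcal/mol too low, which counts as a hit.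

Now walk through the kinds of energy. Zero-point energy comes first, and the step then has a barrier of 17.9 kcal/mol at ωB97M-V/def2-TZVP//B3LYP-D3(BJ)/def2-SVP in the gas phase, in electronic energy with zero-point energy, above the separated molecules. The enthalpy of activation is the heat content of the saddle point minus that of the separated molecules. Its value here is a barrier of 17.2 kcal/mol at ωB97M-V/def2-TZVP//B3LYP-D3(BJ)/def2-SVP in the gas phase, in enthalpy, above the separated molecules. Free energy brings a barrier of 30.1 kcal/mol at ωB97M-V/def2-TZVP//B3LYP-D3(BJ)/def2-SVP in the gas phase, in free energy (harmonic, 1 atm), above the separated molecules. A different treatment of the low modes gives a barrier of 30.9 kcal/mol at ωB97M-V/def2-TZVP//B3LYP-D3(BJ)/def2-SVP in the gas phase, in free energy (low modes after Grimme, 1 atm), above the separated molecules. Changing the standard state gives a barrier of 28.2 kcal/mol at ωB97M-V/def2-TZVP//B3LYP-D3(BJ)/def2-SVP in the gas phase, in free energy (harmonic, 1 M), above the separated molecules, and the same change on the other treatment gives a barrier of 29.0 kcal/mol at ωB97M-V/def2-TZVP//B3LYP-D3(BJ)/def2-SVP in the gas phase, in free energy (low modes after Grimme, 1 M), above the separated molecules.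

Next, keep the geometries and change the method. Keeping the structures of the saddle point and of the minima on both sides as B3LYP-D3(BJ)/def2-SVP gave them, the barrier in electronic energy above the separated molecules in the gas phase is 10.6 kcal/mol at B3LYP-D3(BJ)/def2-SVP, 17.1 kcal/mol at M06-2X/def2-TZVP, 9.4 kcal/mol at PBE0-D3(BJ)/def2-SVP and 16.4 kcal/mol at ωB97M-V/def2-TZVP. Set against the geometry's own level, going from B3LYP-D3(BJ)/def2-SVP to M06-2X/def2-TZVP//B3LYP-D3(BJ)/def2-SVP, in electronic energy in the gas phase, raises the barrier, counted from the separated molecules, by 6.5 kcal/mol. For the second comparison, going from B3LYP-D3(BJ)/def2-SVP to PBE0-D3(BJ)/def2-SVP//B3LYP-D3(BJ)/def2-SVP, in electronic energy in the gas phase, lowers the barrier, counted from the separated molecules, by 1.2 kcal/mol.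

Continuum models come last, one medium at a time. Going from the gas phase to a conductor-like polarizable continuum model of toluene at B3LYP-D3(BJ)/def2-SVP, in electronic energy, raises the barrier, counted from the separated molecules, by 2.0 kcal/mol, and going from the gas phase to the SMD (solvation model based on density) continuum model of toluene at B3LYP-D3(BJ)/def2-SVP, in electronic energy, raises the barrier, counted from the separated molecules, by 2.3 kcal/mol. For the other medium, going from the gas phase to a conductor-like polarizable continuum model of acetonitrile at B3LYP-D3(BJ)/def2-SVP, in electronic energy, raises the barrier, counted from the separated molecules, by 3.9 kcal/mol, and going from the gas phase to the SMD (solvation model based on density) continuum model of acetonitrile at B3LYP-D3(BJ)/def2-SVP, in electronic energy, raises the barrier, counted from the separated molecules, by 3.7 kcal/mol.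

Past the saddle point, the path leads to the ring `COC(=O)CN1CC(C)(C)CO1`. The step has a -35.3 kcal/mol reaction energy at ωB97M-V/def2-TZVP//B3LYP-D3(BJ)/def2-SVP in the gas phase, in electronic energy, between the separate, relaxed molecules of the two sides. The blind forecast of -30.0 kcal/mol for the reaction energy in electronic energy between the separate, relaxed molecules of the two sides at ωB97M-V/def2-TZVP//B3LYP-D3(BJ)/def2-SVP in the gas phase turned out 5.3 kcal/mol too high. The path has a -27.2 kcal/mol reaction energy at ωB97M-V/def2-TZVP//B3LYP-D3(BJ)/def2-SVP in the gas phase, in electronic energy, between the minima at the two ends of the path. It also has a -20.4 kcal/mol reaction energy at B3LYP-D3(BJ)/def2-SVP in the gas phase, in electronic energy, between the minima at the two ends of the path.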